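Notes to self on this one. The forecaster could see the two structures, the bonds that change, the level and the medium, and it saw no number of the calculation.

The step as drawn is `C[C:8](=[CH2:7])[C:5](F)=[CH2:4].Clc1ccc(C[CH:1]=[O:3])cc1>>C[C:8]1=[C:5](F)[CH2:4][O:3][C@@H:1](Cc2ccc(Cl)cc2)[CH2:7]1`. As drawn, from left to right, this step is a hetero-Diels-Alder reaction of a diene with a heterodienophile. Partner A is `[CH2:7]=[C:8](C)[C:5](=[CH2:4])F`, which bears C4, C5, C7 and C8, and partner B is `[O:3]=[CH:1]Cc1ccc(Cl)cc1`, which bears C1 and O3.

Reading the drawing: C8 carries the methyl group, C5 carries the fluorine, and C1 carries a hydrogen and a methylene group linked to the chlorinated ring. C7-C1 forms and C4-O3 forms, so the product has a six-membered ring that contains O3. C8-C5 rises to a double bond. C7-C8, C5-C4 and C1-O3 each drop to a single bond.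

The forecaster reasoned that no catalyst or acid was there to activate the carbonyl. It thought that the aldehyde would be only weakly activated by its substituent. The forecaster assumed that the diene would bring limited donor strength. These points should fix the barrier of an unassisted thermal reaction, counted from the separated reactants with zero-point correction included.

For the lengths, the methyl group on C8 should make C7 the better nucleophilic end of the diene. The forecaster expected C7 to attack the electrophilic carbonyl carbon C1, and it expected C7-C1 to be considerably advanced. The forecaster expected C4-O3 to trail because it saw O3 as the electron-rich end of the carbonyl, pairing less readily with the terminus next to the fluorinated carbon. The forecaster concluded that the two bonds would stand at different stages with a moderate average of bond formation, so the transition state should be central.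

Now the calculation. What follows is electronic energy with zero-point energy at ωB97M-V/def2-TZVP on geometries from B3LYP-D3(BJ)/def2-SVP in the gas phase, with each barrier counted from the separated molecules, wherever nothing else is named. The whole step carries a reaction energy that comes to -22.9 kcal/mol between the separate, relaxed molecules of the two sides, in electronic energy with zero-point energy at ωB97M-V/def2-TZVP//B3LYP-D3(BJ)/def2-SVP in the gas phase.

Next, the climb, with the saddle point taken apart into its two partners: the 26.1 kcal/mol of electronic energy to distort partner A, the 15.6 kcal/mol of electronic energy to distort partner B and the electronic interaction energy of -21.0 kcal/mol between them add up to the barrier of 20.7 kcal/mol in electronic energy above the separated molecules at B3LYP-D3(BJ)/def2-SVP in the gas phase. Across the levels tried, the barrier in electronic energy with zero-point energy above the separated molecules in the gas phase, always with the saddle point and the minima on both sides as optimised at B3LYP-D3(BJ)/def2-SVP, comes to 22.3 kcal/mol at B3LYP-D3(BJ)/def2-SVP, 29.3 kcal/mol at B3LYP/6-31G(d), 26.7 kcal/mol at B3LYP-D3(BJ)/def2-TZVP, 27.7 kcal/mol at ωB97X-D/6-311+G(d,p) and 28.6 kcal/mol at ωB97M-V/def2-TZVP. The blind forecast of 27.0 kcal/mol for the barrier in electronic energy with zero-point energy above the separated molecules at ωB97M-V/def2-TZVP//B3LYP-D3(BJ)/def2-SVP in the gas phase proved 1.6 kcal/mol too low, which counts as a hit.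

On to the geometry. This saddle point is the endo one, with six reacting atoms in its ring. The optimised structure has a C7-C1 distance of 1.97 Å at the transition state, on the way to a C7-C1 distance of 1.53 Å at the product end of the path. The blind forecast of 2.05 Å for C7-C1 at the transition state proved 0.08 Å too long, which counts as a hit.

The carbon-oxygen bond comes next, with a C4-O3 distance of 2.10 Å and then a C4-O3 distance of 1.41 Å at the product end of the path. The blind forecast of 2.30 Å for C4-O3 at the transition state proved 0.20 Å too long.

Lengths are one measure, and bond orders give another. The bond orders are of Wiberg's kind, in the IAO basis and the charges are IAO charges, at B3LYP-D3(BJ)/def2-SVP. The two new bonds stand at C7-C1 with a bond order of 0.51 at the transition state and C4-O3 with a bond order of 0.33. The path runs in one stage, with a synchronicity of 0.78 at the transition state. C7-C1 has covered 52% of the way to its product bond order at the transition state, and C4-O3 has covered 33% of the way to its product bond order. The two forming bonds have made 42% of their change in bond order on average. The blind forecast that the transition state would be central holds: the saddle point is central.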